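Here are the two molecules and their product: `CO[c:6]1[cH:2][cH:4]o[cH:5]1.C/[N:7]=[CH:3]/C1CC1>>CO[C:6]1=[CH:2][C@H:4]2O[C@@H:5]1[C@@H:3](C1CC1)[N:7]2C`.

Which groups sit on or next to the atoms that react? In the five-membered ring of `CO[c:6]1[cH:2][cH:4]o[cH:5]1`, C5 and C4 each carry a hydrogen and each are bonded to the ring oxygen. C6 carries the methoxy group and is the direct neighbour of C5. C2 carries a hydrogen and stands between C6 and C4. In `C/[N:7]=[CH:3]/C1CC1`, N7 carries a methyl group, C3 carries a hydrogen and the cyclopropyl group, and a double bond joins the two.

Which bonds have to change? Two bonds form, C5-C3 and C4-N7. C3-N7 drops to a single bond. C5-C6 and C2-C4 each drop to a single bond as well, and C6-C2 rises to a double bond. In the product, C4 is bonded to the ring oxygen and to N7, and C5 to the ring oxygen and to C3. The methoxy group stays on C6, the methyl group on N7 and the cyclopropyl group on C3. As drawn, from left to right, this step is a hetero-Diels-Alder reaction of a diene with a heterodienophile.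

Where do the structures come from? The saddle point and the minima on both sides were optimised at B3LYP-D3(BJ)/def2-SVP in gas phase, and every other level is a single point on those geometries. The transition state is endo, and its reacting atoms form a ring of six atoms.

What does a change of level do to the barrier on these structures? Energies are given in electronic energy at B3LYP-D3(BJ)/def2-SVP in the gas phase and a barrier is counted from the separated molecules, unless something else is named. The first shift belongs to the dispersion term. At B3LYP-D3(BJ)/def2-SVP, in electronic energy, the D3(BJ) dispersion term lowers the barrier, counted from the separated molecules, by 10.1 kcal/mol. The next level differs in functional and in basis set, and from B3LYP-D3(BJ)/def2-SVP to PBE0-D3(BJ)/def2-TZVP//B3LYP-D3(BJ)/def2-SVP the barrier, counted from the separated molecules, moves by 0.2 kcal/mol: the two values count as about the same; both barriers are in electronic energy in the gas phase. The last level differs in functional and keeps the basis set of the optimisation, and from B3LYP-D3(BJ)/def2-SVP to ωB97X-D/def2-SVP//B3LYP-D3(BJ)/def2-SVP the barrier, counted from the separated molecules, moves by 0.8 kcal/mol: the two values count as about the same; both barriers are in electronic energy in the gas phase.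

How high is the barrier itself at each of these levels? Level after level on the same structures (the saddle point and the minima on both sides, from B3LYP-D3(BJ)/def2-SVP), the barrier in electronic energy above the separated molecules in the gas phase reads 24.7 kcal/mol at B3LYP-D3(BJ)/def2-SVP, 34.8 kcal/mol at B3LYP/def2-SVP, 24.9 kcal/mol at PBE0-D3(BJ)/def2-TZVP and 25.5 kcal/mol at ωB97X-D/def2-SVP.

What is the reaction energy at each level, in the same order? The level of the geometry brings a -3.2 kcal/mol reaction energy between the separate, relaxed molecules of the two sides, in electronic energy at B3LYP-D3(BJ)/def2-SVP in the gas phase. The same functional with the dispersion term taken out brings a 6.0 kcal/mol reaction energy between the separate, relaxed molecules of the two sides, in electronic energy at B3LYP/def2-SVP//B3LYP-D3(BJ)/def2-SVP in the gas phase. Then come a -7.7 kcal/mol reaction energy between the separate, relaxed molecules of the two sides, in electronic energy at PBE0-D3(BJ)/def2-TZVP//B3LYP-D3(BJ)/def2-SVP in the gas phase and a -9.9 kcal/mol reaction energy between the separate, relaxed molecules of the two sides, in electronic energy at ωB97X-D/def2-SVP//B3LYP-D3(BJ)/def2-SVP in the gas phase.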